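As drawn, `C=C[N:8]=[N+:5]=[N-:3]` carries a vinyl group on N8, the inner end of a chain of three nitrogen atoms that runs through N5, with its formal positive charge, to the terminal N3, which bears the formal negative charge. Its partner `[CH2:7]=[C:4](C)CC` has a carbon-carbon double bond between C4 and C7. C4 holds a methyl and an ethyl group, while C7 is an unsubstituted methylene end. In the product `C=C[N:8]1[N:5]=[N:3][CH2:7][C@:4]1(C)CC` two new bonds appear: N8-C4 forms and N3-C7 forms. The substituted carbon is thus joined to the nitrogen that bears the vinyl group, and the methylene end to the terminal nitrogen. C4-C7 and N8-N5 each drop to a single bond, and C4 becomes a stereocentre with four different neighbours. At the saddle point the reacting atoms form a ring of five atoms.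

The saddle point and the minima on both sides were optimised at B3LYP-D3(BJ)/def2-SVP; every other level enters as a single point on those geometries. How high is the barrier of this step, and by how much does the number differ between these levels? As for the convention, what follows is electronic energy at B3LYP-D3(BJ)/def2-SVP in the gas phase wherever nothing else is named, with each barrier counted from the separated molecules.

The shifts are taken from the geometry's own level, one target at a time. To begin, in electronic energy in the gas phase, the change from B3LYP-D3(BJ)/def2-SVP to B3LYP/6-31G(d)//B3LYP-D3(BJ)/def2-SVP raises the barrier, counted from the separated molecules, by 5.5 kcal/mol. Next, in electronic energy in the gas phase, the change from B3LYP-D3(BJ)/def2-SVP to PBE0-D3(BJ)/def2-TZVP//B3LYP-D3(BJ)/def2-SVP raises the barrier, counted from the separated molecules, by 3.6 kcal/mol. Finally, in electronic energy in the gas phase, the change from B3LYP-D3(BJ)/def2-SVP to ωB97X-D/def2-SVP//B3LYP-D3(BJ)/def2-SVP raises the barrier, counted from the separated molecules, by 4.4 kcal/mol.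

The barriers themselves come in the same order of levels. The optimisation itself yields a barrier in electronic energy above the separated molecules at B3LYP-D3(BJ)/def2-SVP in the gas phase that comes to 13.6 kcal/mol. The single points then give a barrier in electronic energy above the separated molecules at B3LYP/6-31G(d)//B3LYP-D3(BJ)/def2-SVP in the gas phase that comes to 19.1 kcal/mol. On the same structures the calculation finds a barrier in electronic energy above the separated molecules at PBE0-D3(BJ)/def2-TZVP//B3LYP-D3(BJ)/def2-SVP in the gas phase that comes to 17.2 kcal/mol. The remaining entry is a barrier in electronic energy above the separated molecules at ωB97X-D/def2-SVP//B3LYP-D3(BJ)/def2-SVP in the gas phase that comes to 18.0 kcal/mol.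

What does ring closure return in energy? For the geometry's own level the result is a -29.7 kcal/mol reaction energy in electronic energy between the separate, relaxed molecules of the two sides at B3LYP-D3(BJ)/def2-SVP in the gas phase. The first single point has a -23.0 kcal/mol reaction energy in electronic energy between the separate, relaxed molecules of the two sides at B3LYP/6-31G(d)//B3LYP-D3(BJ)/def2-SVP in the gas phase. Then comes a -32.3 kcal/mol reaction energy in electronic energy between the separate, relaxed molecules of the two sides at PBE0-D3(BJ)/def2-TZVP//B3LYP-D3(BJ)/def2-SVP in the gas phase. The series closes with a -36.7 kcal/mol reaction energy in electronic energy between the separate, relaxed molecules of the two sides at ωB97X-D/def2-SVP//B3LYP-D3(BJ)/def2-SVP in the gas phase.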